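Let us look at what hangs on the reacting atoms before we touch anything else. The reactant is `C=[CH:3][C:1](N)(OC)[N:6]=[C:5]=O`. C1 is a saturated carbon with four different neighbours: an amino group, a methoxy group, the vinyl carbon C3 and the nitrogen N6 of an isocyanate group. N6 is doubly bonded to C5, and C5 is doubly bonded to its oxygen. The product is `C=[CH:3][C:5](=O)/[N:6]=[C:1](\N)OC`. There the vinyl group sits on C5, which keeps its oxygen as a carbonyl, and C1 keeps its amino and methoxy groups.

Now we put the two drawings side by side and count. C1-C3 breaks. C5-C3 forms. C1-N6 rises to a double bond. C5-N6 drops to a single bond. The four reacting atoms, C1, N6, C5 and C3, close a ring of four at the transition state, with N6 as the bridge between the two carbons that exchange the vinyl group.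

What would one make of this from the drawings alone? The forecaster reasoned that the amino and methoxy groups would take up the positive charge building on C1 as its bond to the vinyl carbon stretches. It reasoned that the vinyl group would act as a nucleophile toward the isocyanate carbon, which it thought to be strongly electrophilic. From this division of roles the forecaster expected the breaking bond to be the more advanced of the two at the saddle point. It also expected the bridging vinyl carbon to sit at a stretched distance from both carbons. On the energy, the forecaster argued that the substituents on C1 and a strongly favourable reaction energy should pull the barrier of a four-centre shift down.

We turn to the geometry of the saddle point. The calculation gives C5-C3 at 1.93 Å and C1-C3 at 2.00 Å at the transition state. For the forming bond, the forecast of 2.25 Å for C5-C3 came out 0.32 Å too long. For the breaking bond, the forecast of 2.15 Å for C1-C3 came out 0.15 Å too long, which counts as a hit.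

How far has each bond come? A word on definitions: charges are IAO charges and bond orders are Wiberg bond orders in the IAO basis, at B3LYP-D3(BJ)/def2-SVP on the data set's geometries. The calculation gives a C5-C3 bond order of 0.42 at the transition state and a C1-C3 bond order of 0.41. In shares of the change, C5-C3 has made 42% of its change in bond order, and C1-C3 has made 58% of its change in bond order. The blind forecast that C1-C3 would be further along than C5-C3 at the transition state has the numbers leaning in its favour: they put C1-C3 ahead, though not by enough on every measure for a firm call. On where the saddle point stands between the two sides, the two forming and breaking bonds have made 50% of their change in bond order on average at the transition state, and the saddle point is central.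

What do the charges say about the roles in the ring? The calculation finds C3 with a charge of -0.32 e at the transition state, flanked by C1 with a charge of 0.51 e and C5 with a charge of 0.47 e.

Now we can ask how high the climb is. The convention for the energies: what follows is electronic energy at B3LYP-D3/TZVP in the gas phase wherever nothing else is named, with each barrier counted from the reactant as the data set optimised it on its own. The energies are the RGD1 data set's own, at B3LYP-D3/TZVP; the set assigned the saddle point to this reaction with a trained classifier and reports no path followed from it at a DFT level; bond orders and charges are ours, at B3LYP-D3(BJ)/def2-SVP on the data set's geometries. The calculation gives a 55.0 kcal/mol barrier in electronic energy at B3LYP-D3/TZVP in the gas phase (above the reactant as the data set optimised it on its own). On that number, the blind forecast of 27.0 kcal/mol for the barrier in electronic energy at B3LYP-D3/TZVP in the gas phase (above the reactant as the data set optimised it on its own) came out 28.0 kcal/mol too low. Between the two sides the calculation gives a reaction energy of -18.3 kcal/mol in electronic energy at B3LYP-D3/TZVP in the gas phase (between the molecules of the two sides, each as the data set optimised it on its own). For the way back it gives a 73.3 kcal/mol reverse barrier in electronic energy at B3LYP-D3/TZVP in the gas phase (above the product as the data set optimised it on its own).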